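What has to change in `C[CH:9](C)[NH:4][CH2:1][C:8](N)=O>>C[C-:9](C)[NH+:4]=[CH2:1].N[CH:8]=O`, and how far does its barrier differ between two kinds of calculation?

C8-H9 has to form, and C9-H9 and C1-C8 have to break. The steps of its class are taken from two public data sets and computed anew: those in which the same pattern of bonds between the same elements forms, breaks and changes in order.

Start with the reactant, `C[CH:9](C)[NH:4][CH2:1][C:8](N)=O`. It is an open chain with a secondary amine at its centre. N4 bears one hydrogen and two carbon neighbours. One neighbour is C9, the central carbon of an isopropyl group, which carries two methyl groups and H9. The other neighbour is C1, a methylene carbon, and its remaining bond goes to C8. C8 is the carbon of a primary amide: it has a double bond to oxygen and a single bond to an amino group.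

Now read along the chain C9, N4, C1, C8. The atoms that exchange H9 are C9 and C8, and in the reactant these two lie three bonds apart. C9-H9 breaks, C8-H9 forms, and C1-C8 breaks in the same step, so one molecule gives two. C8 departs with its oxygen and its amino group, and H9 is its new substituent: that fragment is formamide, `N[CH:8]=O`. The other product, `C[C-:9](C)[NH+:4]=[CH2:1]`, has a new double bond between N4 and C1, and N4 still bears its hydrogen. As drawn, N4 now has a positive formal charge, and C9, left with its two methyl groups and N4, has a negative formal charge. C1 ends the molecule as a methylene group.

Geometries from B3LYP-D3(BJ)/def2-SVP; on them electronic energies in the gas phase, barriers from the minimum at the reactant end of the path. This step's barrier reads 65.2 kcal/mol at B3LYP/def2-SVP and 64.1 kcal/mol at B3LYP-D3(BJ)/def2-SVP, a move by -1.1 kcal/mol. Of its class 48 steps are computed alike: for them that move has a median of -0.2 kcal/mol, and eight of ten lie between -0.7 kcal/mol and +0.2 kcal/mol: this step lies under the lower end of that span. The class's median move, -0.2 kcal/mol, is small: what counts on a next step of this class computed alike is the allowance: the barrier at B3LYP/def2-SVP with the median added came within 0.5 kcal/mol of the barrier at B3LYP-D3(BJ)/def2-SVP in eight of ten or more of these steps. For this step the sum is 65.0 kcal/mol and the barrier at B3LYP-D3(BJ)/def2-SVP 64.1 kcal/mol: 0.9 kcal/mol apart, outside the allowance; with nothing added the two barriers lie 1.1 kcal/mol apart; this step is itself among the 48 steps counted.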